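Seeing `Clc1ccc([C:2]#[N+:4][S-:9])cc1.CO[C:8]#[CH:1]>>CO[c:8]1[s:9][n:4][c:2](-c2ccc(Cl)cc2)[cH:1]1`, the forecaster thought of a linear dipole adding across the triple bond of an alkyne. The step drawn here, read from left to right, is a 1,3-dipolar cycloaddition of a nitrile sulfide to an alkyne. Partner A is `[S-:9][N+:4]#[C:2]c1ccc(Cl)cc1`, which bears C2, N4 and S9, and partner B is `[CH:1]#[C:8]OC`, which bears C1 and C8. Read off the drawing, C2 carries the chlorophenyl ring and is triple-bonded to N4, and N4 carries S9. The formal plus charge stands on N4 and the formal minus charge on S9. On the other side, C8 carries the methoxy group and C1 carries the terminal hydrogen. Two bonds form, C2-C1 and S9-C8. The product is a five-membered ring that holds sulfur and nitrogen side by side.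

The forecaster reasoned that the methoxy group on C8 would push electron density toward C1. It expected C1 to be the nucleophilic end of the alkyne and C8 the electrophilic end. The forecaster thought that the chloroaryl group would make C2 the electrophilic site of the dipole and that sulfur would be soft and nucleophilic. The forecaster reasoned that a carbon-sulfur single bond would be long even when finished, so S9-C8 should stay the longer of the two distances at the transition state. The forecaster judged the dipole reactive and weakly bound, so the electronic part of the barrier should stay low. The free energy barrier should then be raised mainly by the entropy cost of bringing two molecules together. The forecaster reasoned that the new ring would make the step strongly exergonic, and it expected an early transition state from that.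

Now the calculation, and the top of the path. The search ends at a saddle point with a single imaginary frequency of 374i cm-1, and the path has a single stage.

Start with the carbon-carbon contact. The optimised structure has C2-C1 measuring 2.34 Å at the transition state, and the path closes with C2-C1 measuring 1.44 Å at the product end of the path. The blind forecast of 2.20 Å for C2-C1 at the transition state came out 0.14 Å too short, which counts as a hit.

The contact to sulfur comes next. Here the saddle point shows S9-C8 measuring 2.72 Å, and the path closes with S9-C8 measuring 1.75 Å at the product end of the path. The blind forecast of 2.60 Å for S9-C8 at the transition state came out 0.12 Å too short, which counts as a hit.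

The imaginary mode can be split between the two contacts. Of the stretching of the two forming bonds in the imaginary mode, C2-C1 makes up 73%, and of the stretching of the two forming bonds in the imaginary mode, S9-C8 makes up 27%.

How far have the bonds come at this point? The charges are IAO charges and the bond orders are of Wiberg's kind, in the IAO basis, at B3LYP-D3(BJ)/def2-SVP. The bond order of C2-C1 at the transition state, 0.21, and that of S9-C8, 0.20, are about the same. The two old multiple bonds stand at a C2-N4 bond order of 2.17 at the transition state and a C1-C8 bond order of 2.51. C2-C1 has covered 17% of the way to its product bond order, and S9-C8 has covered 18% of the way to its product bond order. The two forming bonds have made 18% of their change in bond order on average, with a synchronicity of 0.98 at the transition state. The blind forecast that the transition state would be early holds: the transition state is early.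

What about the electrons of the two partners? The closest frontier pairing starts from the HOMO of partner B at -6.6 eV at B3LYP-D3(BJ)/def2-SVP and the LUMO of partner A at -2.1 eV at B3LYP-D3(BJ)/def2-SVP. The gap from the HOMO of partner B to the LUMO of partner A at B3LYP-D3(BJ)/def2-SVP, 4.5 eV, is smaller than the gap from the HOMO of partner A to the LUMO of partner B at B3LYP-D3(BJ)/def2-SVP, 7.2 eV. At the saddle point, partner A has given up 0.06 e of charge at the transition state, and partner B has taken up 0.06 e of charge at the transition state. On the sulfur atom, the path starts with -0.11 e on S9 at the reactant end of the path, and then comes 0.04 e on S9 at the transition state.

That leaves the energy, which is what a chemist planning this step asks about next. Unless something else is named, an energy here is a free energy (low modes after Grimme, 1 atm) at ωB97M-V/def2-TZVP on geometries from B3LYP-D3(BJ)/def2-SVP in the gas phase, and a barrier is counted from the separated molecules. The whole step comes with a reaction energy of -76.2 kcal/mol in free energy (low modes after Grimme, 1 atm) between the separate, relaxed molecules of the two sides at ωB97M-V/def2-TZVP//B3LYP-D3(BJ)/def2-SVP in the gas phase.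

How is the climb built up? Bending the two molecules into shape is one part of it, and the electronic distortion energy of partner B at B3LYP-D3(BJ)/def2-SVP in the gas phase, 8.1 kcal/mol, is smaller than that of partner A, 12.3 kcal/mol. Their attraction is the other part, and the 12.3 kcal/mol of electronic energy to distort partner A, the 8.1 kcal/mol of electronic energy to distort partner B and the electronic interaction energy of -12.6 kcal/mol between them add up to the barrier of 7.8 kcal/mol in electronic energy above the separated molecules at B3LYP-D3(BJ)/def2-SVP in the gas phase.

Finally, the height of the climb, read across the methods. Keeping the structures of the saddle point and of the minima on both sides as B3LYP-D3(BJ)/def2-SVP gave them, the barrier in free energy (low modes after Grimme, 1 atm) above the separated molecules in the gas phase is 20.3 kcal/mol at B3LYP-D3(BJ)/def2-SVP, 24.5 kcal/mol at M06-2X/6-311+G(d,p), 23.5 kcal/mol at M06-2X/6-31G(d), 25.3 kcal/mol at M06-2X/def2-TZVP and 23.4 kcal/mol at ωB97M-V/def2-TZVP. The blind forecast of 21.0 kcal/mol for the barrier in free energy (low modes after Grimme, 1 atm) above the separated molecules at ωB97M-V/def2-TZVP//B3LYP-D3(BJ)/def2-SVP in the gas phase came out 2.4 kcal/mol too low.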